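`CC(C)(C)[C:2](=[O:1])[SiH3:4]>>CC(C)(C)[C:2][O:1][SiH3:4]`

`Cc1ccc([C:2](=[O:1])[SiH3:4])cc1>>Cc1ccc([C:2][O:1][SiH3:4])cc1`

Taken from left to right as drawn, each of the two reactions is a 1,2-shift of silicon from carbon to oxygen in an acylsilane.

In both reactions the same three atoms carry the change: the carbon C2, the oxygen O1 and the silicon Si4, which bears three hydrogens on each side of the arrow. On the left-hand side of the tert-butyl member stands a molecule in which C2 is double-bonded to O1 and singly bonded to Si4 and to the quaternary carbon of a tert-butyl group. The left-hand side of the 4-methylphenyl member has the same arrangement, with a benzene ring on C2 that carries a methyl group at the opposite ring position. On the right-hand side of each member, the atoms run in a chain from the group through C2 and O1 to Si4, and C2 is drawn with two bonds and no hydrogen. The right-hand side has one new bond, Si4-O1, and Si4-C2 is lost. C2-O1 drops to a single bond. The one group that is changed from member to member is the group on C2. It stands directly on that atom on both sides of each reaction, and so on an atom whose bonds change.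

The reaction energies compared are electronic ones, for the gas phase; lower means more negative or less positive, and a lower member is named only where the two differ by more than 1.0 kcal/mol; the same structures, those optimised at B3LYP-D3(BJ)/def2-SVP, are used at both levels; one definition serves both members: right-hand side less left-hand side, taken between the reactant and the product, each at its lowest located minimum.

The reaction energies at M06-2X/def2-TZVP are 28.2 kcal/mol (the tert-butyl member) and 25.4 kcal/mol (the 4-methylphenyl member); the two differ by 2.8 kcal/mol, with the 4-methylphenyl member the lower.

At ωB97M-V/def2-TZVP the tert-butyl member shows a reaction energy of 28.9 kcal/mol, the 4-methylphenyl member one of 26.0 kcal/mol, so that the 4-methylphenyl member lies 2.9 kcal/mol lower.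

The difference, the 4-methylphenyl member's reaction energy less the tert-butyl member's, is itself a reaction energy: that of a formal exchange, the 4-methylphenyl member's reaction run forwards and the tert-butyl member's run backwards.

Between M06-2X/def2-TZVP and ωB97M-V/def2-TZVP the shifts in reaction energy are +0.7 kcal/mol for the tert-butyl member, +0.6 kcal/mol for the 4-methylphenyl member; that takes the difference from -2.8 kcal/mol to -2.9 kcal/mol: a change of 0.1 kcal/mol.

The count for this class covers 98 pairs built from 80 reactions: by size, reaction energies shift by 0.6 kcal/mol in the median and differences change by 0.1 kcal/mol; eight in ten differences change by no more than 0.2 kcal/mol; for the 47 pairs that can be ranked at M06-2X/def2-TZVP, the ranking at ωB97M-V/def2-TZVP is the same in 45, reversed in none and too close to call in 2; this pair is one of the pairs counted for the class.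

For a pair of the class that was not counted, take the difference as it stands at M06-2X/def2-TZVP and use that value at ωB97M-V/def2-TZVP: eight pairs out of ten stay within 0.2 kcal/mol; the lower member stays the lower in 45 of 47 pairs that can be ranked; a difference changes by 0.1 kcal/mol in the median, a reaction energy on its own shifts by 0.6 kcal/mol: at least twice as much; the 0.2 kcal/mol reflects how the differences scatter, not how accurate either level is.

Carried over unchanged, this pair's difference would be off by 0.1 kcal/mol, within the 0.2 kcal/mol allowed; the 4-methylphenyl member stays the lower member, at M06-2X/def2-TZVP and at ωB97M-V/def2-TZVP.

How often such an estimate holds was counted on some computed cases of the class; for further cases it may hold less often.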